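`CCOC1=[CH:8][C@@H:7]2[N:11]=[N:10][C@@:3]1(C)[N:2]=[N:1]2>>CCOc1[c:3](C)[n:10][n:11][cH:7][cH:8]1.[N:1]#[N:2]`

`CC(C)(C)[C:6]1=[CH:8][C@H:7]2[N:11]=[N:10][C@:3]1(C)[N:2]=[N:1]2>>CC(C)(C)[c:6]1[c:3](C)[n:10][n:11][cH:7][cH:8]1.[N:1]#[N:2]`

Each of the two reactions drawn here, read from left to right, is a retro-Diels-Alder loss of dinitrogen from the bicyclic adduct of an azine and an alkyne.

Both the ethoxy member and the tert-butyl member start from the same cage. Two bridgehead carbons, C3 and C7, are joined by three bridges of two atoms each: the nitrogen pair N1 and N2, the nitrogen pair N10 and N11, and the carbon pair C6 and C8, each pair drawn with a double bond. C3 carries a methyl group, and C7 and C8 carry one hydrogen each.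

In both reactions the same two bonds break, C3-N2 and N1-C7, and no bond forms between atoms that were apart. The bridge of N1 and N2 leaves as dinitrogen. The remaining ring atoms, C3, N10, N11, C7, C8 and C6, make up the six-membered ring of a pyridazine, drawn with its double bonds running around the ring.

The one thing changed is the group on C6: an ethoxy group, attached through its oxygen, in the ethoxy member, and a tert-butyl group, attached through its central carbon, in the tert-butyl member. C6 is on neither of the two breaking bonds. It stands next to the bridgehead C3, which holds C3-N2, and two atoms from C7. In each pyridazine product, that group and the methyl group are on neighbouring ring atoms.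

At 1.0 kcal/mol or less a gap counts as too close to call; the numbers compared are electronic energies in the gas phase; the energies at both levels rest on the geometries optimised at B3LYP-D3(BJ)/def2-SVP; a barrier means, for both members, the height above the reactant at its lowest located minimum.

At B3LYP/def2-SVP the calculation gives 2.5 kcal/mol for the ethoxy member and 1.0 kcal/mol for the tert-butyl member; the gap is 1.5 kcal/mol, and the lower barrier is the tert-butyl member's.

The ethoxy member's barrier stands at 2.0 kcal/mol and the tert-butyl member's at 1.0 kcal/mol at B3LYP-D3(BJ)/def2-SVP; at 1.0 kcal/mol apart the two are too close to call.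

Going from B3LYP/def2-SVP to B3LYP-D3(BJ)/def2-SVP, the barrier of the ethoxy member moves by -0.5 kcal/mol, that of the tert-butyl member by 0.0 kcal/mol; taken as the tert-butyl member's barrier less the ethoxy member's, the gap is -1.5 kcal/mol at B3LYP/def2-SVP and -1.0 kcal/mol at B3LYP-D3(BJ)/def2-SVP, a move of 0.5 kcal/mol.

For the 53 pairs counted in this class, which 42 reactions make up, the sizes of the moves have these medians: 0.1 kcal/mol for a barrier, 0.1 kcal/mol for a gap; for eight of ten gaps the move is 0.1 kcal/mol or less; the order that is called at B3LYP/def2-SVP, in 13 pairs, stands at B3LYP-D3(BJ)/def2-SVP in 8, is turned round in none and is too close to call in 5; this pair is among those counted.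

With a further pair of the class in view, the gap at B3LYP/def2-SVP carries over to B3LYP-D3(BJ)/def2-SVP as it is, within 0.1 kcal/mol in eight cases of ten; a barrier by itself moves by 0.1 kcal/mol in the median, no further than a gap (0.1 kcal/mol); none of these numbers says how accurate either level is.

With 0.5 kcal/mol, the move of this pair's gap lies beyond the allowance of 0.1 kcal/mol; the order of the two is called at B3LYP/def2-SVP and too close to call at B3LYP-D3(BJ)/def2-SVP.

How often such an estimate holds was counted on some computed cases of the class; for further cases it may hold less often.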